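Let us begin with what is on the board. In `Br[C:3]([CH:5]=[CH2:6])=[CH2:8]` the bromine sits on C3. C3 is doubly bonded to the methylene end C8 and singly bonded to C5, and C5 is doubly bonded to the methylene end C6. In `C1CC([CH:4]=[O:7])C1` a cyclobutyl ring sits on the aldehyde carbon C4, and C4 is doubly bonded to O7. We write the whole step on one line: `Br[C:3]([CH:5]=[CH2:6])=[CH2:8].C1CC([CH:4]=[O:7])C1>>Br[C:3]1=[CH:5][CH2:6][C@@H:4](C2CCC2)[O:7][CH2:8]1`.

Now we read across the arrow. Two bonds form, C6-C4 and C8-O7, and the product has a six-membered ring that contains O7. The bromine stays on C3. C5-C3 rises to a double bond. C6-C5 drops to a single bond, C3-C8 drops to a single bond and C4-O7 drops to a single bond.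

The step drawn here, read from left to right, is a hetero-Diels-Alder reaction of a diene with a heterodienophile.

From these structures alone, one would expect a reluctant aldehyde. The forecaster judged the carbonyl to be unactivated and thought the cyclobutyl group would make it poorer still. It reasoned that the bromine on C3 would do little to speed the addition. The forecaster argued that a strong and polar carbon-oxygen pi bond would make this partner sluggish. The forecaster concluded that all of this should weigh on the barrier.

The forecaster reasoned that giving up two pi bonds for two sigma bonds would be favorable. It thought the gain should be smaller than in an all-carbon case because the carbon-oxygen pi bond given up would be strong. It expected a step that runs downhill.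

So how high is the climb? What follows is electronic energy at ωB97M-V/def2-TZVP on geometries from B3LYP-D3(BJ)/def2-SVP in the gas phase, with each barrier counted from the separated molecules, wherever nothing else is named. For our saddle point, the calculation finds a 25.7 kcal/mol barrier at ωB97M-V/def2-TZVP//B3LYP-D3(BJ)/def2-SVP in the gas phase, in electronic energy, above the separated molecules. The blind forecast of 28.0 kcal/mol for the barrier in electronic energy above the separated molecules at ωB97M-V/def2-TZVP//B3LYP-D3(BJ)/def2-SVP in the gas phase lies 2.3 kcal/mol over the calculated value.

Now we keep the structures and change the method. Level after level on the same structures (the saddle point and the minima on both sides, from B3LYP-D3(BJ)/def2-SVP), the barrier in electronic energy above the separated molecules in the gas phase reads 20.3 kcal/mol at B3LYP-D3(BJ)/def2-SVP, 27.8 kcal/mol at B3LYP/6-31G(d), 21.9 kcal/mol at M06-2X/6-31G(d), 20.9 kcal/mol at PBE0-D3(BJ)/def2-TZVP and 25.7 kcal/mol at ωB97M-V/def2-TZVP.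

Let us take the shifts one at a time. Set against B3LYP-D3(BJ)/def2-SVP, B3LYP/6-31G(d)//B3LYP-D3(BJ)/def2-SVP raises the barrier, counted from the separated molecules, by 7.5 kcal/mol; both barriers are in electronic energy in the gas phase. Next on our list, set against B3LYP-D3(BJ)/def2-SVP, M06-2X/6-31G(d)//B3LYP-D3(BJ)/def2-SVP raises the barrier, counted from the separated molecules, by 1.6 kcal/mol; both barriers are in electronic energy in the gas phase. For the third comparison, set against B3LYP-D3(BJ)/def2-SVP, PBE0-D3(BJ)/def2-TZVP//B3LYP-D3(BJ)/def2-SVP moves the barrier, counted from the separated molecules, by 0.6 kcal/mol: the two values count as about the same; both barriers are in electronic energy in the gas phase.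

Continuum media come last, and we go through them in turn. At B3LYP-D3(BJ)/def2-SVP, in electronic energy, a conductor-like polarizable continuum model of acetonitrile in place of the gas phase raises the barrier, counted from the separated molecules, by 1.4 kcal/mol. Then, at B3LYP-D3(BJ)/def2-SVP, in electronic energy, the SMD (solvation model based on density) continuum model of acetonitrile in place of the gas phase moves the barrier, counted from the separated molecules, by 0.8 kcal/mol: the two values count as about the same. We turn to the other solvent. At B3LYP-D3(BJ)/def2-SVP, in electronic energy, a conductor-like polarizable continuum model of toluene in place of the gas phase moves the barrier, counted from the separated molecules, by 0.8 kcal/mol: the two values count as about the same. Finally, at B3LYP-D3(BJ)/def2-SVP, in electronic energy, the SMD (solvation model based on density) continuum model of toluene in place of the gas phase moves the barrier, counted from the separated molecules, by 0.6 kcal/mol: the two values count as about the same.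

Where does the step lead? The calculation finds a -29.3 kcal/mol reaction energy at ωB97M-V/def2-TZVP//B3LYP-D3(BJ)/def2-SVP in the gas phase, in electronic energy, between the separate, relaxed molecules of the two sides. We also write down a -24.5 kcal/mol reaction energy at ωB97M-V/def2-TZVP//B3LYP-D3(BJ)/def2-SVP in the gas phase, in electronic energy, between the minima at the two ends of the path. Beside it we note a -22.4 kcal/mol reaction energy at B3LYP-D3(BJ)/def2-SVP in the gas phase, in electronic energy, between the minima at the two ends of the path. The blind forecast of -20.0 kcal/mol for the reaction energy in electronic energy between the separate, relaxed molecules of the two sides at ωB97M-V/def2-TZVP//B3LYP-D3(BJ)/def2-SVP in the gas phase lies 9.3 kcal/mol over the calculated value.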